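On seeing the structures, the forecaster thought first of the allyl carbon-sulfur bond and judged it weak. The reaction as drawn is `CCCCNc1nc2ccc(OC)cc2nc1[S@@:5]([CH2:8][CH:2]=[CH2:3])=[O:1]>>COc1cc2nc([S:5][O:1][CH2:3][CH:2]=[CH2:8])c(NCCCC)nc2cc1`. The reaction is a [2,3]-sigmatropic shift of an allyl sulfoxide. In the reactant, S5 bears O1, the allyl carbon C8 and a carbon of the fused ring system, and the butylamino group sits on the neighbouring ring carbon. C8 is bonded to C2, and C2 is joined to C3 by the double bond. In the product, O1 bridges S5 and C3. C3-O1 forms and C8-S5 breaks, while S5-O1 and C3-C2 each drop to a single bond and C2-C8 becomes a double bond.

The forecaster reasoned that the polar sulfur-oxygen bond would place a nucleophilic oxygen close to the alkene. It reasoned that this and the weak bond to sulfur should keep the barrier down. The forecaster expected the electron-poor ring on sulfur to loosen the bond to C8 and lower the barrier slightly. The forecaster expected the amino hydrogen to contact O1 in the reactant. That contact should weaken as O1 turned toward C3 and raise the barrier slightly. It judged that these two effects should largely cancel. The forecaster assumed that the sulfoxide was more stable than the product and that the step would be uphill. It reasoned that the transition state should therefore be fairly late. It pictured C8-S5 at the saddle point as strongly stretched given sulfur's large radius and the advanced cleavage. It pictured C3-O1 there as a long and partly formed contact.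

The origin of both geometries and energies is the neural network potential OrbMol v2. The scale is gas-phase electronic energy, from the reactant-side minimum, unless said otherwise. For the energy balance of the step, the calculation shows a reaction energy of 1.6 kcal/mol from the first minimum to the last. The step itself has a barrier that comes to 25.6 kcal/mol. The blind forecast of 21.0 kcal/mol for the barrier came out 4.6 kcal/mol too low. The path was traced from a single initial conformer.

The saddle point comes next. GFN2-xTB gave the bond orders, of Wiberg's kind. The two drawn bonds stand at a C3-O1 bond order of 0.31 at the transition state and a C8-S5 bond order of 0.39. Around them, the same structure has an S5-O1 bond order of 1.56, a C2-C8 bond order of 1.47 and a C3-C2 bond order of 1.48.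

The lengths complete the picture. The breaking bond has C8-S5 measuring 1.83 Å at the path's start, against C8-S5 measuring 2.40 Å at the transition state. The forecast of 2.40 Å for C8-S5 proved right to the printed digit. The forming bond has C3-O1 at 1.44 Å at the product end of the path, against C3-O1 measuring 2.03 Å at the transition state. The forecast of 2.10 Å for C3-O1 came out 0.07 Å too long. The potential stands in for ωB97M-V in def2-TZVPD. A correction fitted to DFT on steps of this kind lowered the energy of the saddle point by three tenths of a kcal/mol.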